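I start with what is drawn. In `CC(=O)[C:7]#[N+:9][O-:2]` an acetyl group sits on C7, next comes N9 with its formal positive charge, then O2 with the negative one. In `CC/[CH:1]=[CH:5]/C` the alkene carbon C1 carries an ethyl group and C5 carries a methyl group, trans across the double bond. The product is `CC[C@@H:1]1[C:7](C(C)=O)=[N:9][O:2][C@H:5]1C`. C7-C1 forms and O2-C5 forms, so a ring closes. The triple bond C7-N9 drops to a double bond. C1-C5 drops to a single bond. I commit to that bookkeeping and move on.

How high is the climb? The forecaster reasoned that the acetyl group would pull electron density from the dipole and so help the encounter with a dialkyl alkene. It thought that alkyl groups on both alkene carbons would push the barrier up again. For the reaction energy the forecaster reasoned that trading two pi bonds for two sigma bonds should release much energy, and it expected the acetyl group's conjugation with the new double bond to add to that.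

Now I need a convention: the level is ωB97M-V/def2-TZVP//B3LYP-D3(BJ)/def2-SVP in the gas phase and the energies are given in electronic energy, unless something else is named; a barrier is counted from the separated molecules. The saddle point then stands at a barrier of 9.5 kcal/mol in electronic energy above the separated molecules at ωB97M-V/def2-TZVP//B3LYP-D3(BJ)/def2-SVP in the gas phase. On the height of that climb, the blind forecast of 13.0 kcal/mol for the barrier in electronic energy above the separated molecules at ωB97M-V/def2-TZVP//B3LYP-D3(BJ)/def2-SVP in the gas phase came out 3.5 kcal/mol too high. The other side of the step shows a reaction energy in electronic energy between the separate, relaxed molecules of the two sides at ωB97M-V/def2-TZVP//B3LYP-D3(BJ)/def2-SVP in the gas phase that comes to -56.5 kcal/mol. The blind forecast of -46.0 kcal/mol for the reaction energy in electronic energy between the separate, relaxed molecules of the two sides at ωB97M-V/def2-TZVP//B3LYP-D3(BJ)/def2-SVP in the gas phase came out 10.5 kcal/mol too high.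

Next I change the kind of energy, one rung at a time. Zero-point energy comes in: going from electronic energy to electronic energy with zero-point energy at B3LYP-D3(BJ)/def2-SVP in the gas phase moves the barrier, counted from the separated molecules, by 0.6 kcal/mol, which counts as about the same. Then enthalpy: going from electronic energy to enthalpy at B3LYP-D3(BJ)/def2-SVP in the gas phase moves the barrier, counted from the separated molecules, by 0.3 kcal/mol, which counts as about the same. Then free energy: going from electronic energy to free energy (harmonic, 1 atm) at B3LYP-D3(BJ)/def2-SVP in the gas phase raises the barrier, counted from the separated molecules, by 13.0 kcal/mol. I switch the standard state and find a barrier of 20.6 kcal/mol in free energy (harmonic, 1 M) above the separated molecules at ωB97M-V/def2-TZVP//B3LYP-D3(BJ)/def2-SVP in the gas phase. The treatment after Grimme places each vibration's entropy between that of a harmonic oscillator and that of a free rotor, nearer the rotor the softer the vibration, while zero-point energy and enthalpy stay harmonic. With it I get a barrier of 21.4 kcal/mol in free energy (low modes after Grimme, 1 M) above the separated molecules at ωB97M-V/def2-TZVP//B3LYP-D3(BJ)/def2-SVP in the gas phase.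

One question is left: from where do I count? Starting at the complex, the same saddle point means a barrier of 13.3 kcal/mol in electronic energy above the complex of the two partners at ωB97M-V/def2-TZVP//B3LYP-D3(BJ)/def2-SVP in the gas phase.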